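`C[C:3](O)=[O:2].C[CH2:4][CH:8]=O`

Let us put both reactions on the board and read what is drawn. The constant partner is propanal, `C[CH2:4][CH:8]=O`: C8 is its formyl carbon, and C4 is the methylene carbon next to it, carrying a methyl group. The varied partner brings a carbonyl group, C3 double-bonded to O2, with a methyl group on C3. In the hydroxy member that partner is `C[C:3](O)=[O:2]`, in the hydrogen member it is `C[CH:3]=[O:2]`. The one change sits directly on C3, an atom that receives a new bond. The whole step for the hydroxy member is `C[C:3](O)=[O:2].C[CH2:4][CH:8]=O>>C[C@:3](O)([O:2][CH:8]=O)[CH2:4]C`.

What has to happen between the drawn structures? C4-C3 forms and C8-O2 forms. C4-C8 breaks. C3-O2 drops to a single bond. The four reacting atoms C3, O2, C8 and C4 make a ring of four atoms at the transition state, and the product side is one molecule, a formate ester with C3 saturated.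

Before any number, the view from the structures alone. The forecaster reasoned that C3 must accept the ethyl carbon with its electron pair. It reasoned that a hydroxy group on C3 would donate into the carbonyl group and make C3 a poorer acceptor. The forecaster argued that the same delocalisation would stabilise the acid reactant, and that it would be lost in the tetrahedral product. It thought that nothing in the hydroxy group would help the migration. The forecaster expected the hydrogen member to have the lower barrier.

For the bookkeeping, energies are given in electronic energy at B3LYP-D3/TZVP in the gas phase, unless something else is named, and a barrier is counted from the separate reactants, each as the data set optimised it on its own. The energies are the RGD1 data set's own, at B3LYP-D3/TZVP; the set assigned each saddle point to its reaction with a trained classifier and reports no path followed from any of them at a DFT level; bond orders and charges are ours, at B3LYP-D3(BJ)/def2-SVP on the data set's geometries. On which member sits where: the blind forecast that the hydrogen member would have the lower barrier holds: the barrier in electronic energy at B3LYP-D3/TZVP in the gas phase (above the separate reactants, each as the data set optimised it on its own) for the hydroxy member, 68.5 kcal/mol, is higher than that for the hydrogen member, 66.0 kcal/mol. As for the size of the separation, the blind forecast of 7.0 kcal/mol for the gap by which the hydrogen member would lie below the other, both barriers taken in electronic energy at B3LYP-D3/TZVP in the gas phase (above the separate reactants, each as the data set optimised it on its own), came out 4.5 kcal/mol too large. Set side by side, the barrier in electronic energy at B3LYP-D3/TZVP in the gas phase (above the separate reactants, each as the data set optimised it on its own) of the hydroxy member lies 2.5 kcal/mol above that of the hydrogen member.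

Now we look at the two saddle points, one bond at a time. The changed group stands on C3. We ask about C4-C3 at once: C4-C3 at the transition state of the hydroxy member, 2.23 Å, is longer than that bond at the transition state of the hydrogen member, 2.16 Å. The other new bond hangs on the oxygen of the same carbonyl group, and there C8-O2 at the transition state of the hydrogen member, 1.73 Å, is longer than that bond at the transition state of the hydroxy member, 1.63 Å. For the bond that is given up in propanal, C4-C8 at the transition state of the hydroxy member, 2.05 Å, is longer than that bond at the transition state of the hydrogen member, 2.00 Å. On the position of each saddle point, the transition state is central in both members.

Next the charges on the four ring atoms; the charges are IAO charges and the bond orders are of Wiberg's kind, in the IAO basis, at B3LYP-D3(BJ)/def2-SVP on the data set's geometries. At the carbon that bears the changed group, the charge on C3 at the transition state of the hydroxy member, 0.52 e, is more positive than that at the transition state of the hydrogen member, 0.25 e. On its oxygen neighbour, the charge on O2 at the transition state of the hydroxy member, -0.42 e, is more positive than that at the transition state of the hydrogen member, -0.45 e. For the migrating carbon, the charge on C4 at the transition state of the hydrogen member, -0.35 e, is more positive than that at the transition state of the hydroxy member, -0.38 e, and at the formyl carbon the charge on C8 at the transition state of the hydrogen member, 0.34 e, and that at the transition state of the hydroxy member, 0.34 e, are about the same.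

Where does each step come out in energy? The calculation finds that the reaction energy in electronic energy at B3LYP-D3/TZVP in the gas phase (between the molecules of the two sides, each as the data set optimised it on its own) for the hydroxy member, -11.4 kcal/mol, is higher than that for the hydrogen member, -23.5 kcal/mol.

And the distance between the formyl carbon and the carbonyl oxygen at the transition state?

In this pair the lower barrier in electronic energy at B3LYP-D3/TZVP in the gas phase goes with the longer C8-O2 distance at the transition state.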